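`FC(F)(F)[C:6](=[CH2:4])/[C:9](c1ccccc1)=[CH:3]\[CH3:8]`

The trifluoromethyl group sits on C6, and C6 carries the methylene end C4 by a double bond. The phenyl ring sits on C9, the carbon next to C6. C9 is double-bonded to C3, and C3 carries the methyl carbon C8. The step as drawn: `FC(F)(F)[C:6](=[CH2:4])/[C:9](c1ccccc1)=[CH:3]\[CH3:8]>>FC(F)(F)/[C:6]([CH3:4])=[C:9](\c1ccccc1)[CH:3]=[CH2:8]`. As drawn, from left to right, this step is a [1,5]-sigmatropic hydrogen shift.

Reading the two sides atom by atom, H8 leaves C8 and ends up on C4. H8-C4 forms and H8-C8 breaks. C8-C3 rises to a double bond, C3-C9 drops to a single bond, C9-C6 rises to a double bond and C6-C4 drops to a single bond. The phenyl ring and the trifluoromethyl group stay where they are, on C9 and C6.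

The saddle point and the minima on both sides were optimised at B3LYP-D3(BJ)/def2-SVP. Every other level here is a single point on those geometries. What does a change of basis set do to the barrier? What does a change of functional do, and what does the dispersion term do? How high is the barrier at each level, and what is the reaction energy at each? Energies are given in electronic energy at B3LYP-D3(BJ)/def2-SVP in the gas phase, unless something else is named, and a barrier is counted from the reactant at its lowest located minimum.

Shifts before barriers, basis sets first. Going from B3LYP-D3(BJ)/def2-SVP to B3LYP-D3(BJ)/6-31G(d)//B3LYP-D3(BJ)/def2-SVP, in electronic energy in the gas phase, raises the barrier, counted from the reactant at its lowest located minimum, by 1.5 kcal/mol. The second basis set comes next: going from B3LYP-D3(BJ)/def2-SVP to B3LYP-D3(BJ)/def2-TZVP//B3LYP-D3(BJ)/def2-SVP, in electronic energy in the gas phase, raises the barrier, counted from the reactant at its lowest located minimum, by 1.6 kcal/mol. Then a change of functional, with the basis set kept: going from B3LYP-D3(BJ)/def2-SVP to PBE0-D3(BJ)/def2-SVP//B3LYP-D3(BJ)/def2-SVP, in electronic energy in the gas phase, lowers the barrier, counted from the reactant at its lowest located minimum, by 1.6 kcal/mol. And the dispersion term by itself: at B3LYP-D3(BJ)/def2-SVP, in electronic energy, the D3(BJ) dispersion term moves the barrier, counted from the reactant at its lowest located minimum, by 0.5 kcal/mol, which counts as about the same.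

Now the barriers, in the same order of levels. Start from the level of the optimisation: the step has a barrier of 35.5 kcal/mol in electronic energy above the reactant at its lowest located minimum at B3LYP-D3(BJ)/def2-SVP in the gas phase. Next comes a barrier of 37.0 kcal/mol in electronic energy above the reactant at its lowest located minimum at B3LYP-D3(BJ)/6-31G(d)//B3LYP-D3(BJ)/def2-SVP in the gas phase. The second basis set brings a barrier of 37.1 kcal/mol in electronic energy above the reactant at its lowest located minimum at B3LYP-D3(BJ)/def2-TZVP//B3LYP-D3(BJ)/def2-SVP in the gas phase. The change of functional brings a barrier of 33.9 kcal/mol in electronic energy above the reactant at its lowest located minimum at PBE0-D3(BJ)/def2-SVP//B3LYP-D3(BJ)/def2-SVP in the gas phase. The series closes with a barrier of 36.0 kcal/mol in electronic energy above the reactant at its lowest located minimum at B3LYP/def2-SVP//B3LYP-D3(BJ)/def2-SVP in the gas phase.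

Now the reaction energies, in that order again. The step starts the series with a 0.8 kcal/mol reaction energy in electronic energy between the separate, relaxed molecules of the two sides at B3LYP-D3(BJ)/def2-SVP in the gas phase. Next comes a 1.0 kcal/mol reaction energy in electronic energy between the separate, relaxed molecules of the two sides at B3LYP-D3(BJ)/6-31G(d)//B3LYP-D3(BJ)/def2-SVP in the gas phase. Then there is a 0.8 kcal/mol reaction energy in electronic energy between the separate, relaxed molecules of the two sides at B3LYP-D3(BJ)/def2-TZVP//B3LYP-D3(BJ)/def2-SVP in the gas phase. The change of functional brings a 1.0 kcal/mol reaction energy in electronic energy between the separate, relaxed molecules of the two sides at PBE0-D3(BJ)/def2-SVP//B3LYP-D3(BJ)/def2-SVP in the gas phase. The series closes with a 1.3 kcal/mol reaction energy in electronic energy between the separate, relaxed molecules of the two sides at B3LYP/def2-SVP//B3LYP-D3(BJ)/def2-SVP in the gas phase.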